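A: Start with the reactant, `Fc1c(F)c(F)c([C@@H:7]([O:2][CH:9]=[CH2:5])[CH:8]=[CH2:6])c(F)c1F`. C7 carries three groups: the oxygen O2, a pentafluorophenyl ring, and a vinyl group running through C8 to C6. On its other side O2 carries a second vinyl group, running through C9 to C5.

B: And the step itself?

A: As drawn, it is `Fc1c(F)c(F)c([C@@H:7]([O:2][CH:9]=[CH2:5])[CH:8]=[CH2:6])c(F)c1F>>Fc1c(F)c(F)c(/[CH:7]=[CH:8]/[CH2:6][CH2:5][CH:9]=[O:2])c(F)c1F`. C5-C6 forms and O2-C7 breaks. C9-O2 and C7-C8 each rise to a double bond, while C5-C9 and C8-C6 each drop to a single bond.

A: As drawn, from left to right, this step is a Claisen-type [3,3]-sigmatropic rearrangement of an allyl vinyl or allyl aryl ether, sulfide or amine.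

B: What would one expect for the height of the barrier from the structures alone?

A: The forecaster expected the aryl group on C7 to conjugate with the forming double bond at the transition state. It reasoned that this should bring the barrier below that of a bare allyl vinyl ether. It also reasoned that the electron-poor ring should disfavour partial positive charge on C7 and keep that lowering small.

B: And the energy of the whole step?

A: The forecaster argued that turning a vinyl ether and an isolated alkene into an aldehyde and a conjugated alkene should be downhill. It reasoned that conjugation of the new double bond with the ring should make the step more exothermic than the parent rearrangement.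

B: Then how high is the saddle point?

A: For the numbers, energies are given in electronic energy at ωB97M-V/def2-TZVP//B3LYP-D3(BJ)/def2-SVP in the gas phase and a barrier is counted from the reactant at its lowest located minimum, unless something else is named. In the calculation the six reacting atoms lie in a chair. The saddle point stands at a barrier of 30.1 kcal/mol above the reactant at its lowest located minimum, in electronic energy at ωB97M-V/def2-TZVP//B3LYP-D3(BJ)/def2-SVP in the gas phase. The blind forecast of 26.0 kcal/mol for the barrier in electronic energy above the reactant at its lowest located minimum at ωB97M-V/def2-TZVP//B3LYP-D3(BJ)/def2-SVP in the gas phase was 4.1 kcal/mol too low.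

B: Take me through the other kinds of energy.

A: Next on the ladder stands a barrier of 28.7 kcal/mol above the reactant at its lowest located minimum, in electronic energy with zero-point energy at ωB97M-V/def2-TZVP//B3LYP-D3(BJ)/def2-SVP in the gas phase. Then comes a barrier of 28.4 kcal/mol above the reactant at its lowest located minimum, in enthalpy at ωB97M-V/def2-TZVP//B3LYP-D3(BJ)/def2-SVP in the gas phase. Beyond it lies a barrier of 28.8 kcal/mol above the reactant at its lowest located minimum, in free energy (harmonic, 1 atm) at ωB97M-V/def2-TZVP//B3LYP-D3(BJ)/def2-SVP in the gas phase. The treatment of low modes brings a barrier of 28.9 kcal/mol above the reactant at its lowest located minimum, in free energy (low modes after Grimme, 1 atm) at ωB97M-V/def2-TZVP//B3LYP-D3(BJ)/def2-SVP in the gas phase.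

B: What does the standard state fix?

A: It says at which pressure or concentration each species is taken when its free energy is quoted. Switching it brings a barrier of 28.8 kcal/mol above the reactant at its lowest located minimum, in free energy (harmonic, 1 M) at ωB97M-V/def2-TZVP//B3LYP-D3(BJ)/def2-SVP in the gas phase. With both changes the ladder ends at a barrier of 28.9 kcal/mol above the reactant at its lowest located minimum, in free energy (low modes after Grimme, 1 M) at ωB97M-V/def2-TZVP//B3LYP-D3(BJ)/def2-SVP in the gas phase.

B: Where does the count start?

A: So far it starts at the reactant's lowest minimum. The minimum at the reactant end of the path is a starting point of its own. From there the count gives a barrier of 28.2 kcal/mol above the minimum at the reactant end of the path, in electronic energy at ωB97M-V/def2-TZVP//B3LYP-D3(BJ)/def2-SVP in the gas phase.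

B: Where does the step lead?

A: The path ends with a -21.3 kcal/mol reaction energy between the minima at the two ends of the path, in electronic energy at ωB97M-V/def2-TZVP//B3LYP-D3(BJ)/def2-SVP in the gas phase. The geometry method reports a -23.1 kcal/mol reaction energy between the minima at the two ends of the path, in electronic energy at B3LYP-D3(BJ)/def2-SVP in the gas phase. Beside these stands a -20.5 kcal/mol reaction energy between the reactant and the product, each at its lowest located minimum, in electronic energy at ωB97M-V/def2-TZVP//B3LYP-D3(BJ)/def2-SVP in the gas phase. The blind forecast of -21.0 kcal/mol for the reaction energy in electronic energy between the reactant and the product, each at its lowest located minimum at ωB97M-V/def2-TZVP//B3LYP-D3(BJ)/def2-SVP in the gas phase was 0.5 kcal/mol too low, which counts as a hit.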